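`CC(=O)OC[C@@H:7](C)[c:1]1[n:6][o:8][c:5](=O)[o:4]1`

Start with what sits at the reacting atoms as drawn: C7 bears a hydrogen, a methyl group, a methylene group carrying an acetate ester, and the ring carbon C1. Here is the whole step in front of you: `CC(=O)OC[C@@H:7](C)[c:1]1[n:6][o:8][c:5](=O)[o:4]1>>CC(=O)OC[C@@H:7](C)[N:6]=[C:1]=[O:4].O=[C:5]=[O:8]`. The step drawn here, read from left to right, is a loss of carbon dioxide from a dioxazolone to an isocyanate (the Lossen type). What do you have on the left? A single molecule, and it holds one five-membered ring. Walk round that ring and you meet C1, N6, O8, C5 and O4, with O4 joined back to C1. C5 also carries a carbonyl oxygen outside the ring. And on the right? Two separate molecules. One is the isocyanate, in which N6, C1 and O4 form the isocyanate group on C7. The other is carbon dioxide, made of C5, O8 and that carbonyl oxygen. Which bond is new? C7-N6 forms, and it joins the carbon bearing the methyl group to the nitrogen of the former ring. Which bonds are gone? Three bonds break: C7-C1, N6-O8 and C5-O4. C1-O4 rises to a double bond in the isocyanate, and O8-C5 rises to a double bond in carbon dioxide. What does the drawing say at the stereocentre? C7 has the same chirality mark on both sides, with N6 written in the place of C1. Geometries, harmonic frequencies and energies are all computed at B3LYP-D3(BJ)/def2-SVP in the gas phase; in this class one molecule becomes two; the two reaction energies told here are taken between the separate, relaxed molecules of the two sides, as the product side's energy less the reactant side's; 298.15 K, every species an ideal gas at 1 atm. For this step the calculation gives a reaction energy of -40.8 kcal/mol in electronic energy and of -54.9 kcal/mol in free energy: its correction is -14.1 kcal/mol. By itself the entropy term is -12.7 kcal/mol: each of the two products has translation and rotation of its own, where the one reactant had a single share; zero-point energy and thermal enthalpy make up the other -1.4 kcal/mol of the correction. Across all classes, over 8,144 computed steps in which one molecule becomes two (none larger than 24 non-hydrogen atoms), around a median of -15.1 kcal/mol, four in five of the corrections lie from -17.1 kcal/mol to -13.3 kcal/mol; so a step of no known class is estimated by its electronic reaction energy less 15.1 kcal/mol, with 2.0 kcal/mol as the margin. The margin is too narrow for some kinds of splitting, though, which take off about 18 kcal/mol. In this class by itself 256 steps are counted: a median correction of -14.1 kcal/mol, with four in five from -14.6 kcal/mol to -13.7 kcal/mol; this step lies inside that range. The class's rule gives a further step's reaction energy in free energy as its electronic reaction energy less 14.1 kcal/mol, give or take 0.5 kcal/mol, as far as that range reaches from the median; a margin here is on the correction alone, not on the reaction energy's own accuracy. On this step, by the count of molecules alone, -40.8 kcal/mol less 15.1 kcal/mol gives -55.9 kcal/mol, 1.0 kcal/mol from the computed -54.9 kcal/mol: inside the count's margin of 2.0 kcal/mol. With the class's median, -40.8 kcal/mol less 14.1 kcal/mol, the estimate for this step, -54.9 kcal/mol, meets the computed value to the tenth; here the class's rule comes nearer.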